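In the reaction `[CH:7]#[N+:5][CH2-:9].FC(F)(F)c1cccc(C[C:4]#[CH:3])c1>>FC(F)(F)c1cccc(C[C:4]2=[CH:3][CH2:9][N:5]=[CH:7]2)c1`, only one of the reacting atoms carries a group beyond hydrogen. That atom is C4, one end of the alkyne, and its group is a methylene link to a benzene ring with a trifluoromethyl group in the meta position. C3, the other alkyne end, bears a hydrogen. On the other partner, C7 bears a hydrogen and is triply bonded to the formally positive N5, and C9 is a methylene end with the formal negative charge, bonded to N5 on its other side.

As drawn, from left to right, this step is a 1,3-dipolar cycloaddition of a nitrile ylide to an alkyne. Two bonds form, C7-C4 and C9-C3, and C4-C3, a triple bond in the alkyne, is drawn double in the product, as is C7-N5, a triple bond in the nitrile ylide. The product as drawn holds a five-membered ring with one nitrogen atom.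

How high does the path climb between these partners, and from which starting point is that height counted? How far does the number move with the level of theory, and how far with the medium?

A first number needs a convention: here the level is ωB97M-V/def2-TZVP//B3LYP-D3(BJ)/def2-SVP in the gas phase, energies are told in electronic energy and a barrier is measured from the separated molecules, save where something else is named. The climb to the saddle point comes out as an 8.3 kcal/mol barrier above the separated molecules, in electronic energy at ωB97M-V/def2-TZVP//B3LYP-D3(BJ)/def2-SVP in the gas phase.

The two partners also form a complex, the minimum at the reactant end of the path, and that minimum offers a second starting point. The same saddle point carries a 13.7 kcal/mol barrier above the complex of the two partners, in electronic energy at ωB97M-V/def2-TZVP//B3LYP-D3(BJ)/def2-SVP in the gas phase. Counted from the complex of the two partners the barrier in electronic energy at B3LYP-D3(BJ)/def2-SVP in the gas phase is 7.4 kcal/mol higher than counted from the separated molecules. The depth of the complex is no sharp number here: in a double-zeta basis close partners borrow each other's basis functions, and that lowers both the complex and the transition state by a few kcal/mol against the separated molecules.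

What do the same structures give when the energy is taken at other levels? With the saddle point and the minima on both sides kept as optimised at B3LYP-D3(BJ)/def2-SVP, the barrier in electronic energy above the separated molecules in the gas phase comes to 5.7 kcal/mol at B3LYP-D3(BJ)/def2-SVP, 10.8 kcal/mol at B3LYP/6-31G(d), 4.8 kcal/mol at PBE0-D3(BJ)/def2-SVP, 8.1 kcal/mol at ωB97X-D/def2-SVP and 8.3 kcal/mol at ωB97M-V/def2-TZVP. Each of these values can also be read as a shift. Taking the levels in turn, with B3LYP-D3(BJ)/def2-SVP as the reference, B3LYP/6-31G(d)//B3LYP-D3(BJ)/def2-SVP gives a barrier, counted from the separated molecules, that is 5.1 kcal/mol higher, in electronic energy in the gas phase. Then, with B3LYP-D3(BJ)/def2-SVP as the reference, ωB97X-D/def2-SVP//B3LYP-D3(BJ)/def2-SVP gives a barrier, counted from the separated molecules, that is 2.4 kcal/mol higher, in electronic energy in the gas phase. The remaining comparison runs the same way: with B3LYP-D3(BJ)/def2-SVP as the reference, PBE0-D3(BJ)/def2-SVP//B3LYP-D3(BJ)/def2-SVP moves the barrier, counted from the separated molecules, by no more than 0.9 kcal/mol, in electronic energy in the gas phase: the two values count as about the same.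

What becomes of the count when a continuum model surrounds the molecules? Four such treatments were applied to this step. At B3LYP-D3(BJ)/def2-SVP, in electronic energy, a conductor-like polarizable continuum model of toluene in place of the gas phase raises the barrier, counted from the separated molecules, by 1.4 kcal/mol, and at B3LYP-D3(BJ)/def2-SVP, in electronic energy, the SMD (solvation model based on density) continuum model of toluene in place of the gas phase raises the barrier, counted from the separated molecules, by 1.1 kcal/mol. At B3LYP-D3(BJ)/def2-SVP, in electronic energy, a conductor-like polarizable continuum model of acetonitrile in place of the gas phase raises the barrier, counted from the separated molecules, by 2.5 kcal/mol, and at B3LYP-D3(BJ)/def2-SVP, in electronic energy, the SMD (solvation model based on density) continuum model of acetonitrile in place of the gas phase raises the barrier, counted from the separated molecules, by 2.0 kcal/mol.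

There remains the other end of the path, the product `FC(F)(F)c1cccc(CC2=CCN=C2)c1`. The step shows a reaction energy that comes to -85.3 kcal/mol between the minima at the two ends of the path, in electronic energy at B3LYP-D3(BJ)/def2-SVP in the gas phase. It also shows a reaction energy that comes to -90.0 kcal/mol between the minima at the two ends of the path, in electronic energy at ωB97M-V/def2-TZVP//B3LYP-D3(BJ)/def2-SVP in the gas phase.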